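`CC(=O)[CH:6]=[N+:9]=[N-:5].CS(=O)(=O)[C:1](C)=[CH2:7]`

Let us take this cycloaddition apart bond by bond. C6-C7 forms and N5-C1 forms; those are the two new bonds. Here is the whole reaction with its labels: `CC(=O)[CH:6]=[N+:9]=[N-:5].CS(=O)(=O)[C:1](C)=[CH2:7]>>CC(=O)[C@H:6]1[N:9]=[N:5][C@@:1](C)(S(C)(=O)=O)[CH2:7]1`.

Look at the partners as drawn. The diazo compound `CC(=O)[CH:6]=[N+:9]=[N-:5]` carries an acetyl group on C6, and C6 is joined to N9, which in turn is joined to the terminal N5. The alkene `CS(=O)(=O)[C:1](C)=[CH2:7]` has a methylene end, C7, and a carbon C1 that bears both a methyl group and a methylsulfonyl group. What else has to give? C7-C1 drops to a single bond, and C6-N9 drops to a single bond as well. In the product `CC(=O)[C@@H:6]1[CH2:7][C@:1](C)(S(C)(=O)=O)[N:5]=[N:9]1` you can trace a ring of five atoms: C6, N9, N5, C1 and C7. The reacting atoms at the transition state form a ring of five atoms too, and the acetyl carbonyl group there is s-trans to the reacting C6-N9 double bond.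

So what is open? Where on the path does the transition state lie? How high is it? And do the bonds change in one go or in separate episodes?

Before you read any bond order, fix what the term means: charges are IAO charges and bond orders are Wiberg bond orders in the IAO basis. And before any energy, fix the convention: barriers are counted from the complex of the two partners; unless something else is named they are given in electronic energy, in the gas phase, at B3LYP-D3(BJ)/def2-SVP.

Now walk the path from the reactant end. Keep your eye on the two gaps, the one from C6 to C7 and the one from N5 to C1, and on the energy that goes with them. At the opening stop, 24% into the stretch of the path in which the bonds change, the electronic energy at B3LYP-D3(BJ)/def2-SVP in the gas phase stands at 13.4 kcal/mol above the complex of the two partners; C6-C7 is 2.36 Å long (bond order 0.19), N5-C1 is 2.46 Å long (0.12).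

Where is the top? The answer is that the transition state lies at 41% of the stretch of the path in which the bonds change. How does that rank on the scale of bond change? In the calculation, judged by how far the bond changes have come, the transition state is early.

How high is the top? The path's own value is a 17.0 kcal/mol barrier in electronic energy above the complex of the two partners at B3LYP-D3(BJ)/def2-SVP in the gas phase. A single-point energy on the same geometry gives an 18.1 kcal/mol barrier in electronic energy above the complex of the two partners at ωB97M-V/def2-TZVP//B3LYP-D3(BJ)/def2-SVP in the gas phase.

Now step past the top and look at the same two gaps again, each with its length and its bond order. Here, 50% into the stretch of the path in which the bonds change, the electronic energy at B3LYP-D3(BJ)/def2-SVP in the gas phase stands at 15.4 kcal/mol above the complex of the two partners; C6-C7 is 2.00 Å long (bond order 0.58), N5-C1 is 2.20 Å long (0.41).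

You can also ask of each new bond where it reaches its own midpoint. For the carbon-carbon bond, C6-C7 is half changed at 45% of the stretch of the path in which the bonds change. For the nitrogen-carbon bond, N5-C1 is half changed at 56% of that stretch.

That leaves the question about episodes. Is there one, or are there several? As computed, along the path the bonds change in one stage.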